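A: Read off `COC(=O)[C@@H:3]([CH3:6])[S@:1](C)=[O:5]>>COC(=O)[CH:3]=[CH2:6].C[S:1][OH:5]`: H6-O5 forms, while H6-C6 and C3-S1 break, S1-O5 drops to a single bond, and C6-C3 rises to a double bond.
B: What are the atoms involved?
A: S1 bears O5 and sits on C3, which also carries the ester group and the methyl carbon C6. H6 is one of the hydrogens on C6. The products are the acrylate `C=CC(=O)OC` and the sulfur fragment `CSO`.
B: And the shape at the saddle point?
A: The optimised saddle point has the ester carbonyl group s-cis to the forming C6-C3 double bond. Before any energy, the convention: unless something else is named, an energy here is an electronic energy at B3LYP-D3(BJ)/def2-SVP in the gas phase, and a barrier is counted from the reactant at its lowest located minimum.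
B: How high is the barrier at the geometry's own level?
A: The calculation finds an 18.6 kcal/mol barrier in electronic energy above the reactant at its lowest located minimum at B3LYP-D3(BJ)/def2-SVP in the gas phase. Across the step it has a reaction energy in electronic energy between the separate, relaxed molecules of the two sides at B3LYP-D3(BJ)/def2-SVP in the gas phase that comes to 12.1 kcal/mol.
B: What does the dispersion term do to the barrier?
A: Here at B3LYP-D3(BJ)/def2-SVP, in electronic energy, the D3(BJ) dispersion term moves the barrier, counted from the reactant at its lowest located minimum, by 0.0 kcal/mol, which counts as about the same. On the same geometries, the step has an 18.5 kcal/mol barrier in electronic energy above the reactant at its lowest located minimum at B3LYP/def2-SVP//B3LYP-D3(BJ)/def2-SVP in the gas phase.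
B: Keep the basis set and take another name. What comes out?
A: Then set against B3LYP-D3(BJ)/def2-SVP, PBE0-D3(BJ)/def2-SVP//B3LYP-D3(BJ)/def2-SVP raises the barrier, counted from the reactant at its lowest located minimum, by 2.7 kcal/mol, both in electronic energy in the gas phase. The value itself is a 21.3 kcal/mol barrier in electronic energy above the reactant at its lowest located minimum at PBE0-D3(BJ)/def2-SVP//B3LYP-D3(BJ)/def2-SVP in the gas phase.
B: Same name, next basis set?
A: On the same geometries, set against B3LYP-D3(BJ)/def2-SVP, PBE0-D3(BJ)/def2-TZVP//B3LYP-D3(BJ)/def2-SVP raises the barrier, counted from the reactant at its lowest located minimum, by 9.2 kcal/mol, both in electronic energy in the gas phase. For the two sides this level yields a reaction energy in electronic energy between the separate, relaxed molecules of the two sides at PBE0-D3(BJ)/def2-TZVP//B3LYP-D3(BJ)/def2-SVP in the gas phase that comes to 22.4 kcal/mol.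
B: And the range-separated one?
A: For that one, set against B3LYP-D3(BJ)/def2-SVP, ωB97X-D/def2-SVP//B3LYP-D3(BJ)/def2-SVP raises the barrier, counted from the reactant at its lowest located minimum, by 6.3 kcal/mol, both in electronic energy in the gas phase.
B: One level remains. What is its barrier?
A: It comes out as a 27.2 kcal/mol barrier in electronic energy above the reactant at its lowest located minimum at M06-2X/6-31G(d)//B3LYP-D3(BJ)/def2-SVP in the gas phase.
B: How does that stand against the geometry's own level?
A: In the comparison, set against B3LYP-D3(BJ)/def2-SVP, M06-2X/6-31G(d)//B3LYP-D3(BJ)/def2-SVP raises the barrier, counted from the reactant at its lowest located minimum, by 8.6 kcal/mol, both in electronic energy in the gas phase.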